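`N#Cc1ccc([N:4]=[N+:6]=[N-:5])cc1.N#C[C:7]#[C:8]C#N>>N#Cc1ccc(-[n:4]2[n:6][n:5][c:8](C#N)[c:7]2C#N)cc1`

`C[Si](C)(C)C[N:4]=[N+:6]=[N-:5].N#C[C:7]#[C:8]C#N>>C[Si](C)(C)C[n:4]1[n:6][n:5][c:8](C#N)[c:7]1C#N`

As drawn, from left to right, either reaction is a 1,3-dipolar cycloaddition of an azide to an alkyne.

The single change between the two structures is the group on N4 of the azide. In the 4-cyanophenyl member that group is a benzene ring bonded to N4 through one ring carbon, with a cyano group on the para carbon of the ring. In the (trimethylsilyl)methyl member it is a methylene carbon bonded to N4, and this carbon carries a silicon atom with three methyl groups. In both members the group stands directly on a reacting atom, one that gains a bond. The azide unit is a chain of three nitrogens, N4, N6 and N5: N6 in the middle has a positive formal charge, and N5 at the end has a negative one. The partner of both azides is one alkyne, with a triple bond between C7 and C8 and a cyano group on each of these two carbons. Two bonds form, N4-C7 and N5-C8, and no bond breaks as drawn. Each product is a triazole, with a five-membered ring. Its ring runs from N4 through N6, N5, C8 and C7 back to N4. C7 and C8 each keep their cyano group, and N4 keeps the group that differs, which stands next to C7 in the product.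

Every barrier below is an electronic energy at B3LYP-D3(BJ)/def2-SVP; no structure is optimised anew in the solvent model: the geometries are the gas-phase ones; the zero of both barriers is the separated molecules; at 1.0 kcal/mol or less a gap counts as too close to call. In the gas phase, the 4-cyanophenyl member has a barrier of 14.3 kcal/mol and the (trimethylsilyl)methyl member one of 8.1 kcal/mol; the gap is 6.2 kcal/mol, and the lower barrier is the (trimethylsilyl)methyl member's. In a conductor-like polarizable continuum model of toluene one finds a barrier of 14.2 kcal/mol for the 4-cyanophenyl member and of 8.0 kcal/mol for the (trimethylsilyl)methyl member, a gap of 6.2 kcal/mol with the (trimethylsilyl)methyl member as the lower. The 4-cyanophenyl member's barrier moves by -0.1 kcal/mol from the gas phase to the conductor-like model of toluene, the (trimethylsilyl)methyl member's by -0.1 kcal/mol: taken as the (trimethylsilyl)methyl member's barrier less the 4-cyanophenyl member's, the gap is -6.2 kcal/mol before the change and after, no move to the tenth. Taking the counted pairs of the class together, 420 pairs of 327 reactions, 1.2 kcal/mol is the median size of a barrier's move and 0.2 kcal/mol that of a gap's; eight of ten gaps move by 0.5 kcal/mol or less; among the 226 pairs with a called gap in the gas phase the order is the same in the conductor-like model of toluene for 201, the other way round for none and too close to call for 25; this pair is among those counted. Where a further pair of the class comes in, the gap in the conductor-like model of toluene is estimated as the gap in the gas phase, plus or minus 0.5 kcal/mol in eight cases of ten; the barriers themselves move at least twice as far: 1.2 kcal/mol in the median against 0.2 kcal/mol; these numbers leave aside how near the continuum model comes to the truth. This pair's own move of the gap, 0.0 kcal/mol, lies within the 0.5 kcal/mol of eight in ten; the pair's order holds: the (trimethylsilyl)methyl member has the lower barrier in the gas phase and in the conductor-like model of toluene.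

How often such an estimate holds was counted on some computed cases of the class; for further cases it may hold less often.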